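A ketone and a carbon-carbon double bond with two amino groups on its far carbon share one open chain: `C[C:3](C[CH:8]=[C:5](N)N)=[O:1]>>C[C:3]12C[CH:8]1[C:5](N)(N)[O:1]2`. A class here gathers steps in which the same bonds change; in this step a carbon-carbon bond forms, a carbon-oxygen bond forms, a carbon-carbon double bond becomes a single bond and a carbon-oxygen double bond becomes a single bond; its fellow members are steps that start from one molecule, from a public data set, recomputed here. For the class it counts which bonds change and which of them share an atom, nothing else in the molecule; no member has more than 9 non-hydrogen atoms. Along the chain of the reactant, C3 is the carbonyl carbon, doubly bonded to O1, with a methyl group on one side and a methylene group on the other. That methylene group links C3 to C8, so the carbonyl carbon and the double bond stand one carbon apart. C8 carries one hydrogen and is doubly bonded to C5, and C5 carries the two amino groups. All the reacting atoms lie in this one molecule. At the saddle point the reacting atoms form a ring of four atoms. C3-C8 forms across the methylene link, and C5-O1 forms between the oxygen and the carbon with the amino groups. In the same step, C5-C8 drops to a single bond and C3-O1 drops to a single bond. The product is bicyclic: a new three-membered carbon ring holds the methylene group, and a new four-membered ring holds the oxygen, and the two rings share C3-C8. C3 now bears the methyl group, the methylene group, C8 and O1, and C5 bears O1, C8 and both amino groups. Both barriers are electronic energies in the gas phase, counted from the minimum at the reactant end of the path, on geometries from B3LYP-D3(BJ)/def2-SVP. This step's barrier reads 47.8 kcal/mol at M06-2X/def2-TZVP and 47.0 kcal/mol at ωB97M-V/def2-TZVP, a move by -0.8 kcal/mol. That move has a median of -1.8 kcal/mol in its class (118 steps computed alike) and runs from -2.7 kcal/mol to -0.7 kcal/mol in eight of ten: this step lies inside that span. Take the barrier at M06-2X/def2-TZVP of a next step computed alike and add the median of its class; the barrier at ωB97M-V/def2-TZVP should lie within 1.1 kcal/mol of that: it held in eight of ten or more of these steps. With nothing added this step's barrier at M06-2X/def2-TZVP lies 0.8 kcal/mol from the one at ωB97M-V/def2-TZVP; the class's median brings it to 46.0 kcal/mol, which is 1.0 kcal/mol off: within the allowance; on this step the median added makes the miss larger, not smaller. This step belongs to the 118 steps counted.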